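Take the drawing and read off what sits at each reacting atom: `[CH2:2]=[N+:7]=[N-:8].CCO[C:6](C)=[CH2:1]>>CCO[C@:6]1(C)[N:8]=[N:7][CH2:2][CH2:1]1`. As drawn, from left to right, this step is a 1,3-dipolar cycloaddition of a diazo compound to an alkene.

What do you see on the left? The diazo compound carries just two hydrogens on C2, and that carbon is joined by a double bond to N7. N7 bears the formal positive charge, and N8, at the open end of the chain, bears the formal negative charge. You have three atoms in a row, C2, N7 and N8, with no carbon substituent on any of them.

Now the alkene. Which of its two carbons carries the groups? C6 does: it holds an ethoxy group, attached through oxygen, and a methyl group. C1 is a methylene end, with two hydrogens and nothing else. The double bond C1-C6 has one bare end and one end with two substituents.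

Which atom meets which? Read the labels on the right of the arrow. C2 of the diazo compound joins C1, the methylene end of the alkene, and the new bond C2-C1 forms. N8 joins C6, the carbon with the ethoxy and methyl groups, and the new bond N8-C6 forms. Does any bond break? None does: C2-N7 drops to a single bond, and C1-C6 drops to a single bond. The N7-N8 link is drawn double on both sides of the arrow.

And what is new in the product? A five-membered ring of C1, C2, N7, N8 and C6, with both formal charges gone. C6 now bears four different substituents: the ethoxy group, the methyl group, N8 and C1.

In this class two molecules meet at the saddle point; level, geometries and harmonic frequencies: B3LYP-D3(BJ)/def2-SVP, gas phase; both barriers count from the separated molecules. The energy that vibrations keep at absolute zero, the zero-point energy, differs between starting point and saddle point: that difference is added. This reaction's barrier: 18.8 kcal/mol in electronic energy, 20.4 kcal/mol with zero-point energy; the correction is +1.6 kcal/mol. 641 reactions of the class are counted: their median correction is +1.6 kcal/mol, and four of five run from +1.2 kcal/mol to +2.0 kcal/mol. A margin of 0.4 kcal/mol around the electronic barrier plus 1.6 kcal/mol took in at least four in five of these reactions: keep it for a further reaction. 18.8 kcal/mol plus 1.6 kcal/mol makes 20.4 kcal/mol; computed: 20.4 kcal/mol; the gap, 0.0 kcal/mol, lies inside the margin.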